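Start with the two partners as drawn: `C[Si](C)(C)[c:7]1[cH:3][cH:6]o[cH:4]1` and `FC[CH:1]=[O:9]`. On the five-membered ring, a trimethylsilyl group sits on C7. C4 is the neighbour of C7 on one side, and it is also bonded to the ring oxygen. C3 is the neighbour of C7 on the other side and carries a hydrogen. C6 comes next to C3 and is also bonded to the ring oxygen. C4 and C6 are the two ring carbons that react, and each has one hydrogen. C4 stands right beside the carbon with the silyl group, and C6 stands one atom away from it. On the small partner, C1 is the carbonyl carbon, with a fluoromethyl group and a hydrogen on it, and O9 is the carbonyl oxygen.

The aldehyde can add across C4 and C6 in two ways. On the meta paths, C4-C1 and C6-O9 form. On the para paths, C6-C1 and C4-O9 form. Each path therefore makes one new carbon-carbon bond from C1 and one new carbon-oxygen bond from O9. Each bond pair also comes in an endo and an exo form, which gives four paths with four names: endo meta, exo para, exo meta and endo para. The endo meta path runs `C[Si](C)(C)[c:7]1[cH:3][cH:6]o[cH:4]1.FC[CH:1]=[O:9]>>C[Si](C)(C)[C:7]1=[CH:3][C@@H:6]2O[C@H:4]1[C@H:1](CF)[O:9]2`, and the exo para path runs `C[Si](C)(C)[c:7]1[cH:3][cH:6]o[cH:4]1.FC[CH:1]=[O:9]>>C[Si](C)(C)[C:7]1=[CH:3][C@H:6]2O[C@@H:4]1[O:9][C@@H:1]2CF`. In the drawn products, C7-C3 rises to a double bond, while C1-O9, C4-C7 and C3-C6 each drop to a single bond. At each transition state the reacting atoms form a ring of six atoms.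

That leaves plain questions for a chemist choosing between these products. How far have the new bonds come at each transition state? How high is each barrier? Do the names on the paths separate those barriers at all? Which of the two new bonds has moved further?

One convention comes in here: by bond order is meant the Wiberg bond order in the IAO basis, by charge the IAO charge, at B3LYP-D3(BJ)/def2-SVP. Set a meta path beside a para path: on average the two forming bonds stand at 52% of their change in bond order at the transition state of the endo meta path, and on average the two forming bonds stand at 53% of their change in bond order at the transition state of the exo para path. The other two paths come next: on average the two forming bonds stand at 53% of their change in bond order at the transition state of the exo meta path, and on average the two forming bonds stand at 53% of their change in bond order at the transition state of the endo para path.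

Now the heights. Throughout, unless something else is named, barriers are counted from the separated molecules and given in electronic energy, in the gas phase, at ωB97M-V/def2-TZVP//B3LYP-D3(BJ)/def2-SVP. The calculation lays out the four paths, in rising order of the barrier in electronic energy above the separated molecules at ωB97M-V/def2-TZVP//B3LYP-D3(BJ)/def2-SVP in the gas phase: the endo para path, 19.9 kcal/mol, and the endo meta path, 20.0 kcal/mol, and the exo meta path, 20.2 kcal/mol, and the exo para path, 20.2 kcal/mol, about the same. The two endo paths are the pair to set side by side: the endo para path and the endo meta path lie too close to name a winner. In numbers, the barrier in electronic energy above the separated molecules at ωB97M-V/def2-TZVP//B3LYP-D3(BJ)/def2-SVP in the gas phase of the endo para path and that of the endo meta path lie 0.1 kcal/mol apart, which counts as about the same. Across the four paths the calculation shows a range of 0.3 kcal/mol between the lowest and the highest value of the barrier in electronic energy above the separated molecules at ωB97M-V/def2-TZVP//B3LYP-D3(BJ)/def2-SVP in the gas phase in the series.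

Next, the transition states themselves, one question at a time. Where does each one stand along its path? The transition state is central in all four paths. Which new bond has moved further? On the meta side, at the transition state of the endo meta path, C4-C1 is further along than C6-O9, and C4-C1 is further along than C6-O9 at the transition state of the exo meta path. On the para side, C6-C1 is further along than C4-O9 at the transition state of the exo para path, and at the transition state of the endo para path, C6-C1 is further along than C4-O9. How evenly do the two bonds move? The optimised structures have a synchronicity of 0.77 at the transition state of the endo meta path and a synchronicity of 0.76 at the transition state of the exo para path. Beside them stand a synchronicity of 0.75 at the transition state of the exo meta path and a synchronicity of 0.77 at the transition state of the endo para path.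

What does the ring carbon that takes O9 carry? The calculation has C6 with a charge of 0.18 e at the transition state of the endo meta path and C4 with a charge of 0.19 e at the transition state of the exo para path. The oxygen itself appears as O9 with a charge of -0.50 e at the transition state of the endo meta path and O9 with a charge of -0.51 e at the transition state of the exo para path.

What about the products? The calculation comes to a reaction energy on the endo meta path of -1.8 kcal/mol in electronic energy between the separate, relaxed molecules of the two sides at ωB97M-V/def2-TZVP//B3LYP-D3(BJ)/def2-SVP in the gas phase. Beside it stands a reaction energy on the exo para path of -2.5 kcal/mol in electronic energy between the separate, relaxed molecules of the two sides at ωB97M-V/def2-TZVP//B3LYP-D3(BJ)/def2-SVP in the gas phase. Then comes a reaction energy on the exo meta path of -2.9 kcal/mol in electronic energy between the separate, relaxed molecules of the two sides at ωB97M-V/def2-TZVP//B3LYP-D3(BJ)/def2-SVP in the gas phase. The fourth entry is a reaction energy on the endo para path of -1.3 kcal/mol in electronic energy between the separate, relaxed molecules of the two sides at ωB97M-V/def2-TZVP//B3LYP-D3(BJ)/def2-SVP in the gas phase.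

The endo pair comes up once more, with a 15.9 kcal/mol barrier in electronic energy above the separated molecules at B3LYP-D3(BJ)/def2-SVP in the gas phase on the endo meta path. Its partner has a 17.2 kcal/mol barrier in electronic energy above the separated molecules at B3LYP-D3(BJ)/def2-SVP in the gas phase on the endo para path.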